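The ring in which the bonds change has six atoms, and the step as drawn shows which they are: `CS[C:4](=[S:9])[O:6][CH2:7]/[CH:1]=[CH:3]/c1ccco1>>CS[C:4]([S:9][C@H:3](c1ccco1)[CH:1]=[CH2:7])=[O:6]`. As drawn, from left to right, this step is a [3,3] rearrangement of an O-allylic thiono compound to the S-allylic thiolo compound, drawn as one step. Around the ring run S9, C4, O6, C7, C1 and C3. S9-C3 forms and closes the ring at C3, the carbon that carries the furan ring, while O6-C7 breaks. In the same step C4-O6 rises to a double bond and S9-C4 drops to a single bond. Along the other arc, C7-C1 rises to a double bond and C1-C3 drops to a single bond. The optimised saddle point has the chair shape.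

How high is that saddle point? What becomes of its height as one kind of energy gives way to the next? And from which point on the path is it counted?

The level is ωB97M-V/def2-TZVP//B3LYP-D3(BJ)/def2-SVP in the gas phase, the energies are given in electronic energy and a barrier is counted from the reactant at its lowest located minimum, unless something else is named. The step faces a barrier that comes to 29.2 kcal/mol above the reactant at its lowest located minimum, in electronic energy at ωB97M-V/def2-TZVP//B3LYP-D3(BJ)/def2-SVP in the gas phase.

The move away from the bare electronic energy begins with the zero-point energy, and here the saddle point carries a barrier that comes to 27.7 kcal/mol above the reactant at its lowest located minimum, in electronic energy with zero-point energy at ωB97M-V/def2-TZVP//B3LYP-D3(BJ)/def2-SVP in the gas phase. For the same change of kind, the barrier, counted from the reactant at its lowest located minimum, falls by 1.5 kcal/mol when electronic energy with zero-point energy takes the place of electronic energy at B3LYP-D3(BJ)/def2-SVP in the gas phase.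

The enthalpy of activation is the enthalpy difference between the transition state and the starting structure at constant pressure, with zero-point and thermal terms included. The step has a barrier that comes to 27.5 kcal/mol above the reactant at its lowest located minimum, in enthalpy at ωB97M-V/def2-TZVP//B3LYP-D3(BJ)/def2-SVP in the gas phase. The barrier, counted from the reactant at its lowest located minimum, falls by 1.7 kcal/mol when enthalpy takes the place of electronic energy at B3LYP-D3(BJ)/def2-SVP in the gas phase.

Free energy comes next, and the harmonic treatment yields a barrier that comes to 28.5 kcal/mol above the reactant at its lowest located minimum, in free energy (harmonic, 1 atm) at ωB97M-V/def2-TZVP//B3LYP-D3(BJ)/def2-SVP in the gas phase. For this kind, the barrier, counted from the reactant at its lowest located minimum, moves by 0.7 kcal/mol when free energy (harmonic, 1 atm) takes the place of electronic energy at B3LYP-D3(BJ)/def2-SVP in the gas phase: the two values count as about the same. Treating the low modes differently leads to a barrier that comes to 28.3 kcal/mol above the reactant at its lowest located minimum, in free energy (low modes after Grimme, 1 atm) at ωB97M-V/def2-TZVP//B3LYP-D3(BJ)/def2-SVP in the gas phase. The standard state is the remaining change: the harmonic treatment gives a barrier that comes to 28.5 kcal/mol above the reactant at its lowest located minimum, in free energy (harmonic, 1 M) at ωB97M-V/def2-TZVP//B3LYP-D3(BJ)/def2-SVP in the gas phase, and the other treatment of the low modes gives a barrier that comes to 28.3 kcal/mol above the reactant at its lowest located minimum, in free energy (low modes after Grimme, 1 M) at ωB97M-V/def2-TZVP//B3LYP-D3(BJ)/def2-SVP in the gas phase.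

Every count so far starts from the reactant at its lowest located minimum. The path itself begins at a minimum of its own, the one at its reactant end, and from there the step has a barrier that comes to 25.0 kcal/mol above the minimum at the reactant end of the path, in electronic energy at ωB97M-V/def2-TZVP//B3LYP-D3(BJ)/def2-SVP in the gas phase.

The path ends with a reaction energy of 0.3 kcal/mol between the minima at the two ends of the path, in electronic energy at B3LYP-D3(BJ)/def2-SVP in the gas phase. The calculation finds a reaction energy of -2.7 kcal/mol between the minima at the two ends of the path, in electronic energy at ωB97M-V/def2-TZVP//B3LYP-D3(BJ)/def2-SVP in the gas phase.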